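Read from the drawn structures, the reactant `C[C:2](=O)[N:3](C)[C:7]1(C)C[CH:5]1C` is a tertiary acetamide whose nitrogen N3 carries a methyl group, the acetyl carbon C2 and the ring carbon C7. C7 is one corner of a cyclopropane and bears a methyl group of its own. The ring carbon C5 bears a methyl group and one hydrogen, and the third corner is a methylene group. In the product `C[C:2](=O)[CH:5](C)C/[C:7](C)=[N:3]\C` the three-membered ring is gone. The acetyl group stands on C5, and N3 is doubly bonded to C7 as an imine that keeps its methyl group.

Setting the two drawings side by side gives the list of changes. C5-C2 forms. C7-C5 breaks, and N3-C2 breaks. C7-N3 rises to a double bond. The four reacting atoms C2, N3, C7 and C5 make up a four-membered ring at the transition state, so the acetyl group changes its partner from nitrogen to carbon across the ring bond that opens.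

From the structures alone, the forecaster reasoned that stretching the amide bond would be costly, and that a shift of a carbon group across three atoms should find no special orbital help. It reasoned that the opening of the small ring, the methyl groups on the two ring carbons and the nitrogen lone pair should give some relief. The forecaster concluded that the cost of the amide bond would have to be paid before the new bond was worth much, so that the barrier should be high. For the geometry, the forecaster pictured a strongly stretched amide bond, because it thought that ring bond and amide bond would have to give way jointly to release the acetyl carbon. It expected a long contact between C5 and C2, since C5 was thought to accept the acetyl carbon only once the ring bond had largely gone. Counted in bond order, the forecaster expected the breaking amide bond to be further along than the forming bond.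

Now the geometry of the saddle point. The calculation gives 2.03 Å for C5-C2 and 2.04 Å for C7-C5 and 1.75 Å for N3-C2 at the transition state. On the forming bond: the forecast of 2.25 Å for C5-C2 was 0.22 Å too long. On the amide bond: the forecast of 1.95 Å for N3-C2 was 0.20 Å too long.

How far has each bond come? A note on terms is needed here: the charges are IAO charges and the bond orders are of Wiberg's kind, in the IAO basis, at B3LYP-D3(BJ)/def2-SVP on the data set's geometries. The calculation gives C5-C2 with a bond order of 0.47 at the transition state and N3-C2 with a bond order of 0.56, beside C7-C5 with a bond order of 0.28. In shares of the whole change, C5-C2 has made 49% of its change in bond order, and N3-C2 has made 53% of its change in bond order. For the ring bond, C7-C5 has made 71% of its change in bond order. On the pair that hands over the acetyl carbon: the blind forecast that N3-C2 would be further along than C5-C2 at the transition state does not hold: N3-C2 and C5-C2 are about equally far along at the transition state. The bond that becomes the imine appears as C7-N3 with a bond order of 1.22 at the transition state. Over the whole set, the three forming and breaking bonds have made 57% of their change in bond order on average, and the saddle point is central.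

What remains is the height of the barrier. On convention: unless something else is named, an energy here is an electronic energy at B3LYP-D3/TZVP in the gas phase, and a barrier is counted from the reactant as the data set optimised it on its own. Bond orders and charges are ours, at B3LYP-D3(BJ)/def2-SVP on the geometries of the RGD1 data set; the energies are that set's own, at B3LYP-D3/TZVP; the set assigned the saddle point to this reaction with a trained classifier, and it reports no path followed from it at a DFT level. The calculation gives a barrier in electronic energy at B3LYP-D3/TZVP in the gas phase (above the reactant as the data set optimised it on its own) that comes to 75.5 kcal/mol. On this number: the blind forecast of 44.0 kcal/mol for the barrier in electronic energy at B3LYP-D3/TZVP in the gas phase (above the reactant as the data set optimised it on its own) was 31.5 kcal/mol too low. For the two sides the calculation gives a reaction energy in electronic energy at B3LYP-D3/TZVP in the gas phase (between the molecules of the two sides, each as the data set optimised it on its own) that comes to -2.6 kcal/mol. The way back has a reverse barrier of 78.1 kcal/mol in electronic energy at B3LYP-D3/TZVP in the gas phase (above the product as the data set optimised it on its own).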